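The forecaster could see the two structures and the bonds that change. It could see no number from the calculation.

What stands on the page is this: `COC(=O)[CH:1]=[N+:7]=[N-:6].c1coc(C[C:3]#[CH:9])n1>>COC(=O)[C@H:1]1[N:7]=[N:6][CH:9]=[C:3]1Cc1ncco1`. The step drawn here, read from left to right, is a 1,3-dipolar cycloaddition of a diazo compound to an alkyne. Partner A is `COC(=O)[CH:1]=[N+:7]=[N-:6]`, which bears C1, N6 and N7, and partner B is `[CH:9]#[C:3]Cc1ncco1`, which bears C3 and C9.

Reading the drawing comes next. C1 carries the ester group and one hydrogen, and it is joined through N7 to the terminal nitrogen N6. In the other molecule C9 is the end of the triple bond and bears a hydrogen. C3 is the inner alkyne carbon, and a methylene link joins it to an oxazole ring. Two bonds are drawn as forming, C1-C3 and N6-C9, so C1, N7, N6, C9 and C3 close a ring of five atoms. C1-N7 drops to a single bond, and the triple bond between C3 and C9 is drawn as a double bond on the right.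

How hard should this step be? The forecaster reasoned that the alkyne was unactivated and that the dipole was a stabilized one. It inferred a barrier from those two features.

What should the saddle point look like? The forecaster expected both forming bonds to remain long compared with their final lengths. It reasoned that C1-C3 would be the more advanced of the two, because the carbon termini with the high orbital coefficients would interact there. The forecaster argued that trading two pi bonds for two sigma bonds and a ring would make the reaction strongly exothermic. It concluded that the transition state should lie early on the path.

Now to the calculation, and to the energies. Here the level is ωB97M-V/def2-TZVP//B3LYP-D3(BJ)/def2-SVP in the gas phase, energies are told in enthalpy and a barrier is measured from the complex of the two partners, save where something else is named. The height of the step is best approached through its parts, the cost of deforming each molecule and the attraction between the deformed pair. The electronic distortion energy of partner B at B3LYP-D3(BJ)/def2-SVP in the gas phase, 12.0 kcal/mol, is smaller than that of partner A, 20.9 kcal/mol. The 20.9 kcal/mol of electronic energy to distort partner A, the 12.0 kcal/mol of electronic energy to distort partner B and the electronic interaction energy of -19.5 kcal/mol between them add up to the barrier of 13.4 kcal/mol in electronic energy above the separated molecules at B3LYP-D3(BJ)/def2-SVP in the gas phase.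

What remains is the climb from the complex. It comes out as a barrier of 23.7 kcal/mol at ωB97M-V/def2-TZVP//B3LYP-D3(BJ)/def2-SVP in the gas phase, in enthalpy, above the complex of the two partners. The blind forecast of 22.5 kcal/mol for the barrier in enthalpy above the complex of the two partners at ωB97M-V/def2-TZVP//B3LYP-D3(BJ)/def2-SVP in the gas phase was 1.2 kcal/mol too low, which counts as a hit. The whole step carries a -42.8 kcal/mol reaction energy at ωB97M-V/def2-TZVP//B3LYP-D3(BJ)/def2-SVP in the gas phase, in enthalpy, between the minima at the two ends of the path.

What kind of path connects the two ends? The path has a single stage.

How long are the two forming bonds at the saddle point? The optimised structure has C1-C3 at 2.25 Å at the transition state. The forecast of 2.28 Å for C1-C3 was 0.03 Å too long, which counts as a hit. The other new contact stands at N6-C9 at 2.23 Å. On this bond, the forecast of 2.45 Å for N6-C9 was 0.22 Å too long.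

Which way does charge move between the molecules? Bond orders are Wiberg bond orders in the IAO basis and charges are IAO charges, at B3LYP-D3(BJ)/def2-SVP. In the calculation, partner A has given up 0.06 e of charge at the transition state, and partner B has taken up 0.06 e of charge at the transition state. At the carbon end of the dipole the path shows C1 with a charge of -0.29 e at the reactant end of the path, and then C1 with a charge of -0.18 e at the transition state. Among the frontier orbitals, the gap from the HOMO of partner B to the LUMO of partner A at B3LYP-D3(BJ)/def2-SVP, 4.9 eV, is smaller than the gap from the HOMO of partner A to the LUMO of partner B at B3LYP-D3(BJ)/def2-SVP, 6.5 eV.

How far have the bonds come at the top of the climb? The closed ring has C1-C3 at 1.50 Å at the product end of the path and N6-C9 at 1.42 Å. Turning to the saddle point and to bond orders, the bond order of C1-C3 at the transition state, 0.30, and that of N6-C9, 0.30, are about the same. Among the bonds present in the starting molecules, the same structure has C1-N7 with a bond order of 1.26 at the transition state, C3-C9 with a bond order of 2.54 and N7-N6 with a bond order of 2.31. C1-C3 has covered 30% of the way to its product bond order, and N6-C9 has covered 27% of the way to its product bond order. The two forming bonds have made 29% of their change in bond order on average, and the structure carries a synchronicity of 0.95 at the transition state.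

That leaves the place of the saddle point on the path. The blind forecast that the transition state would be early holds: the transition state is early.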